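The left side of `COC(=O)Cc1cccc[n:4]1.C[C:7](=[O:5])[O:8][OH:2]>>COC(=O)Cc1cccc[n+:4]1[O-:2].C[C:7]([OH:5])=[O:8]` holds two molecules, and the right side holds two others. As drawn, from left to right, this step is an oxidation of a pyridine at nitrogen to its N-oxide by a peracid.

Which groups sit at the reacting atoms of the pyridine? N4 is the ring nitrogen, and it bears neither a hydrogen nor a formal charge. One ring carbon next to N4 carries a methylene group, and that methylene group carries a methyl ester.

And in the peracid? Its reacting end is a chain of two oxygen atoms, O2 and O8, joined by a single bond. O2 is the terminal oxygen and bears H2. O8 links this chain to C7, the carbonyl carbon, whose carbonyl oxygen is O5. A methyl group stands on C7.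

What stands on the right side? One molecule is the N-oxide of the pyridine, with a formal positive charge on N4 and a formal negative charge on O2. The other is acetic acid, in which O8 is the carbonyl oxygen and O5 the hydroxyl oxygen.

Which bonds differ between the two sides? Two bonds are new: N4-O2 joins the two oxygen-bearing fragments of the drawing, and H2-O5 makes the hydroxyl group of the acid. Two bonds are gone: O2-H2 and O2-O8. At C7, the bond C7-O5 drops to a single bond, and O8-C7 rises to a double bond.

The class is one in which two molecules become two others; the two reaction energies told here are taken between the separate, relaxed molecules of the two sides, as the product side's energy less the reactant side's; the geometries, the harmonic frequencies and the energies all come from one level, B3LYP-D3(BJ)/def2-SVP in the gas phase. This step has an electronic reaction energy of -28.5 kcal/mol; with zero-point energy it stands at -27.6 kcal/mol: a correction of +0.9 kcal/mol. Zero-point energy is what vibrations hold even at absolute zero: the correction is the product side's zero-point energy less the reactant side's. Leaving the class aside and counting all 2,071 computed steps in which two molecules become two others, none larger than 23 non-hydrogen atoms, the correction has a median of +1.2 kcal/mol, and four in five lie between -0.2 kcal/mol and +1.8 kcal/mol; for a step whose class is not counted, that gives: electronic reaction energy plus 1.2 kcal/mol, margin 1.4 kcal/mol. A step run backwards has the opposite correction, though, so that estimate holds only for steps like those counted. Counting this class alone, 58 steps give a median correction of +0.6 kcal/mol, four in five between +0.5 kcal/mol and +0.7 kcal/mol; the step told here stands over that range. The reaction energy with zero-point energy of a further step of this class is estimated by its electronic reaction energy plus 0.6 kcal/mol, the margin being 0.1 kcal/mol (how far that range reaches from its median); neither margin says how accurate a reaction energy is at this level: each measures the spread of the correction. For this step the count of molecules alone leads to -27.3 kcal/mol, the calculation to -27.6 kcal/mol: a gap of 0.3 kcal/mol, inside the count's margin of 1.4 kcal/mol. By the class's median, -28.5 kcal/mol plus 0.6 kcal/mol, the estimate for this step is -27.9 kcal/mol: a gap of 0.3 kcal/mol to the computed -27.6 kcal/mol, outside the class's margin of 0.1 kcal/mol; on this step neither rule is the closer.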